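Right, structures first. `CC(C)(C)c1c[c:5](=[O:6])[nH:7]o1.[OH2:9]>>CC(C)(C)c1c[c:5]([OH:6])[n:7]o1.[OH2:9]`

The organic partner is a five-membered ring that holds one oxygen and one nitrogen side by side. C5 carries the exocyclic oxygen O6 and stands next to N7. N7 carries H7, and its other ring neighbour is the ring oxygen. The tert-butyl group sits on the carbon bonded to that ring oxygen. One ring carbon with its hydrogen lies between that carbon and C5. The other partner is one water molecule, O9 with H9 on it.

Now the bonds. H7-N7 breaks and H7-O9 forms. O9-H9 breaks and O6-H9 forms. Two bonds form and two break. C5-O6 drops to a single bond, and C5-N7 rises to a double bond. The water that leaves carries H7 where the water that came carried H9.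

The step drawn here, read from left to right, is a tautomerisation by a 1,3-proton shift over one relay molecule.

I have my questions. How high is the saddle point? From which zero do I count it? What does the number do when I change the level on fixed structures? What does the medium do to it?

I need an energy now. The level here is ωB97M-V/def2-TZVP//B3LYP-D3(BJ)/ma-def2-SVP (with p functions on hydrogen) in a conductor-like polarizable continuum model of water and the kind of energy electronic energy, save where another is named; a barrier is measured from the separated molecules; the geometries were optimised in that medium too. The saddle point carries a barrier of 11.3 kcal/mol above the separated molecules, in electronic energy at ωB97M-V/def2-TZVP//B3LYP-D3(BJ)/ma-def2-SVP (with p functions on hydrogen) in a conductor-like polarizable continuum model of water.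

That is one zero. Two molecules that meet form a complex, and that gives me a second one. The same saddle point carries a barrier of 16.4 kcal/mol above the complex of the two partners, in electronic energy at ωB97M-V/def2-TZVP//B3LYP-D3(BJ)/ma-def2-SVP (with p functions on hydrogen) in a conductor-like polarizable continuum model of water. I keep both numbers, since each is correct for its own zero.

I move to the geometry's own level and ask how far apart the two zeros lie. Counted from the complex of the two partners the barrier in electronic energy at B3LYP-D3(BJ)/ma-def2-SVP (with p functions on hydrogen) in a conductor-like polarizable continuum model of water is 5.2 kcal/mol higher than counted from the separated molecules. One caution: in a basis of this size each partner borrows the other's basis functions once the two are close, which lowers the complex and the transition state by a few kcal/mol against the separated molecules (basis-set superposition).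

That settles the zero for me. Now I hold the structures fixed and change only the level. Level after level on the same structures (the saddle point and the minima on both sides, from B3LYP-D3(BJ)/ma-def2-SVP (with p functions on hydrogen)), the barrier in electronic energy above the separated molecules in a conductor-like polarizable continuum model of water reads 10.7 kcal/mol at B3LYP-D3(BJ)/ma-def2-SVP (with p functions on hydrogen), 9.8 kcal/mol at M06-2X/def2-TZVP, 8.9 kcal/mol at PBE0-D3(BJ)/def2-TZVP and 11.3 kcal/mol at ωB97M-V/def2-TZVP.

Last comes the surrounding medium. I take the three continua one at a time, on unchanged geometries. Going from the gas phase to a conductor-like polarizable continuum model of dichloromethane at B3LYP-D3(BJ)/ma-def2-SVP (with p functions on hydrogen), both on the geometries optimised in a conductor-like polarizable continuum model of water, in electronic energy, raises the barrier, counted from the separated molecules, by 6.7 kcal/mol. For the second continuum, going from the gas phase to a conductor-like polarizable continuum model of acetonitrile at B3LYP-D3(BJ)/ma-def2-SVP (with p functions on hydrogen), both on the geometries optimised in a conductor-like polarizable continuum model of water, in electronic energy, raises the barrier, counted from the separated molecules, by 7.4 kcal/mol. Going from the gas phase to a conductor-like polarizable continuum model of water at B3LYP-D3(BJ)/ma-def2-SVP (with p functions on hydrogen), both on the geometries optimised in a conductor-like polarizable continuum model of water, in electronic energy, raises the barrier, counted from the separated molecules, by 7.6 kcal/mol.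

One question remains: where does the step lead? The path closes on a 0.6 kcal/mol reaction energy between the minima at the two ends of the path, in electronic energy at B3LYP-D3(BJ)/ma-def2-SVP (with p functions on hydrogen) in a conductor-like polarizable continuum model of water. The step ends with a -1.9 kcal/mol reaction energy between the minima at the two ends of the path, in electronic energy at ωB97M-V/def2-TZVP//B3LYP-D3(BJ)/ma-def2-SVP (with p functions on hydrogen) in a conductor-like polarizable continuum model of water.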